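First look at the drawn step: `CC[C@:2]1(C)[C:1](=O)[CH:8]=[C:5]1C>>CC/[C:2](C)=[C:5](/C)[CH:8]=[C:1]=O`. The forecaster thought that this ring would open at one sigma bond. As drawn, from left to right, this step is an electrocyclic ring opening of a cyclobutenone to a vinylketene.

I read the drawing before going on. The ring has four atoms. It holds C1, C2, C5 and C8. C1 is the carbonyl carbon. C2 is quaternary, with an ethyl group and a methyl group. C5 bears a methyl group. C8 bears a hydrogen. C8 and C5 share the ring double bond. I commit to the bond changes. C1-C2 breaks. C5-C2 rises to a double bond. C1-C8 rises to a double bond. C8-C5 drops to a single bond.

The forecaster reasoned that the plain alkyl groups on C2 would do little to the opening, since they would bring no lone pairs and no pi system. It reasoned that the quaternary centre would weaken C1-C2 slightly. The forecaster argued that the carbonyl group at C1 would help. It reasoned that the in-plane oxygen lone pair would stabilise the developing ketene. The forecaster expected a barrier somewhat below that of a bare cyclobutene for these reasons. Then the forecaster pictured C1-C2 clearly stretched at the transition state. It expected that stretch to stay short of the separated product distance. It expected the double bonds to be only partly shifted. It reasoned that the pi system would still be in transit and that the alkyl groups would have rotated only part way. The forecaster concluded that the transition state would sit in the middle, central and near neither end.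

I leave the forecast there and turn to the calculation. The path has a single stage. The saddle point has a single imaginary frequency of 471i cm-1. I need an energy now. Unless something else is named, an energy here is an electronic energy at B3LYP-D3(BJ)/def2-TZVP on geometries from B3LYP-D3(BJ)/def2-SVP in the gas phase, and a barrier is counted from the reactant at its lowest located minimum. For this opening the calculation finds a barrier in electronic energy above the reactant at its lowest located minimum at B3LYP-D3(BJ)/def2-TZVP//B3LYP-D3(BJ)/def2-SVP in the gas phase that comes to 28.5 kcal/mol. The blind forecast of 27.0 kcal/mol for the barrier in electronic energy above the reactant at its lowest located minimum at B3LYP-D3(BJ)/def2-TZVP//B3LYP-D3(BJ)/def2-SVP in the gas phase came out 1.5 kcal/mol too low, which counts as a hit.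

I commit to that and look at the two ends of the step. Next comes a reaction energy of -1.3 kcal/mol in electronic energy between the separate, relaxed molecules of the two sides at B3LYP-D3(BJ)/def2-TZVP//B3LYP-D3(BJ)/def2-SVP in the gas phase.

Now the electrons. The bond orders are of Wiberg's kind, in the IAO basis and the charges are IAO charges, at B3LYP-D3(BJ)/def2-SVP. I stay with the two atoms of the breaking bond. Along the path, the carbonyl carbon carries a charge of 0.37 e on C1 at the reactant end of the path and a charge of 0.38 e on C1 at the transition state. The quaternary carbon carries a charge of -0.01 e on C2 at the reactant end of the path and a charge of -0.06 e on C2 at the transition state.

Now the distance itself. The optimised structures have a C1-C2 distance of 1.57 Å at the reactant end of the path and a C1-C2 distance of 2.13 Å at the transition state. The forecast of 2.10 Å for C1-C2 came out 0.03 Å too short, which counts as a hit.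

Next I take all four changing bonds at that point. The saddle point shows C1-C2 with a bond order of 0.39. Beside it stand C1-C8 with a bond order of 1.37, C5-C2 with a bond order of 1.31 and C8-C5 with a bond order of 1.35. C1-C2 has covered 59% of the way to its product bond order.

One question remains: where on the path does the saddle point stand? The blind forecast that the transition state would be central holds: this is a central transition state. On the same geometries the more reliable ωB97M-V/def2-TZVP gives this step a barrier of 33.4 kcal/mol and a reaction energy of +3.8 kcal/mol. In electronic energy the step is therefore uphill, not downhill.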